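`C[CH:5]=[N+:6]=[N-:2].C/[CH:9]=[CH:4]/[N+](=O)[O-]`

Five atoms form the ring in which the bonds change: C5, N6, N2, C9 and C4. I fix that ring and write the step out around it: `C[CH:5]=[N+:6]=[N-:2].C/[CH:9]=[CH:4]/[N+](=O)[O-]>>C[C@H:5]1[N:6]=[N:2][C@@H:9](C)[C@@H:4]1[N+](=O)[O-]`. As drawn, from left to right, this step is a 1,3-dipolar cycloaddition of a diazo compound to an alkene.

I read the diazo compound `C[CH:5]=[N+:6]=[N-:2]` atom by atom. C5 holds a methyl group and a hydrogen, and it is double-bonded to N6. N6 carries the formal plus charge and is double-bonded to N2, which carries the formal minus charge. Now the alkene `C/[CH:9]=[CH:4]/[N+](=O)[O-]`. C9 holds a methyl group, C4 holds the nitro group, and the two share the double bond. Next I read the drawn product `C[C@@H:9]1[N:2]=[N:6][C@H:5](C)[C@H:4]1[N+](=O)[O-]`. C5 is now bonded to C4, and N2 is bonded to C9. So the ring is closed, and I count five members again. N6 and N2 are joined by a double bond in that ring, and neither of them carries a formal charge. C5, C9 and C4 are each drawn as stereocentres.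

That gives me my list. Two bonds form: C5-C4 and N2-C9. C4-C9 drops to a single bond. C5-N6 drops to a single bond. I now have what must change, and I want to know how. I need a scale for that. What follows is electronic energy at B3LYP-D3(BJ)/def2-SVP in the gas phase, with each barrier counted from the complex of the two partners, wherever nothing else is named. Charges are IAO charges and bond orders are Wiberg bond orders in the IAO basis.

I put my eye on four atoms: C5 and C4, N2 and C9. Once 1% of the stretch of the path in which the bonds change lies behind, the electronic energy at B3LYP-D3(BJ)/def2-SVP in the gas phase has come to 4.6 kcal/mol above the complex of the two partners; C5-C4 measures 2.74 Å (bond order 0.05), N2-C9 measures 2.58 Å (0.07).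

Where does the transition state lie? The transition state is reached at 42% of the stretch of the path in which the bonds change.

How high is it? The climb comes out as a barrier of 13.6 kcal/mol at B3LYP-D3(BJ)/def2-SVP in the gas phase, in electronic energy, above the complex of the two partners. Beside it I set a barrier of 14.6 kcal/mol at ωB97M-V/def2-TZVP//B3LYP-D3(BJ)/def2-SVP in the gas phase, in electronic energy, above the complex of the two partners.

Which of the two new bonds has come further at the transition state? At the transition state, N2-C9 and C5-C4 are about equally far along.

Do the two new bonds change together or one after the other? Along the path N2-C9 and C5-C4 change together.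

Where does each of them reach the midpoint of its change? C5-C4 reaches half of its change at 55% of the stretch of the path in which the bonds change, and N2-C9 reaches half of its change at 54% of that stretch. The path runs in one stage.

Now back to the same four atoms: C5 and C4, N2 and C9. Once 75% of the stretch of the path in which the bonds change lies behind, the electronic energy at B3LYP-D3(BJ)/def2-SVP in the gas phase has come to 1.5 kcal/mol below the complex of the two partners; C5-C4 measures 1.88 Å (bond order 0.74), N2-C9 measures 1.84 Å (0.73).

The point at 75% of that stretch is not the path's end: its energy stands 25.9 kcal/mol above the minimum at the product end of the path. The calculation gives a -27.4 kcal/mol reaction energy at B3LYP-D3(BJ)/def2-SVP in the gas phase, in electronic energy, between the minima at the two ends of the path. This step's reaction energy is better taken from ωB97M-V/def2-TZVP, which on the same geometries gives -36.0 kcal/mol.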